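`C[C@@H:5]1[CH:4]=[C:1](Oc2ccccc2)[CH2:8][S:3]1(=O)=O>>C/[CH:5]=[CH:4]/[C:1](Oc1ccccc1)=[CH2:8].O=[S:3]=O`

`C[Si](C)(C)O[C:1]1=[CH:4][C@@H:5](C)[S:3](=O)(=O)[CH2:8]1>>C[Si](C)(C)O[C:1](/[CH:4]=[CH:5]/C)=[CH2:8].O=[S:3]=O`

Read from left to right, both reactions drawn here are of one class: each is a cheletropic loss of sulfur dioxide from a 3-sulfolene to a diene.

The phenoxy member and the trimethylsiloxy member differ in one group, the one on C1: in the phenoxy member an oxygen joins C1 to a phenyl ring, and in the trimethylsiloxy member an oxygen joins C1 to a silicon atom that carries three methyl groups. The rest of the two reactants is identical. Each is a five-membered ring made up of S3, C5, C4, C1 and C8. S3 is a sulfone sulfur with two oxo oxygens, bonded to C5 and C8; C4 and C1 share the ring's double bond; C8 is a methylene carbon; C5 is a stereocentre that bears a methyl group and one hydrogen. In both reactions C5-S3 and C8-S3 break. In the carbon chain, C5-C4 rises to a double bond, C1-C8 rises to a double bond, and C4-C1 drops to a single bond. The changed group sits on an atom that holds no bond to sulfur: C1 stands next to C8, which loses its bond to S3, and next to C4, which is joined to C5. The products are sulfur dioxide, made up of S3 and its two oxygens, and an open-chain diene in which C8 is a terminal methylene carbon, C1 keeps its phenoxy or trimethylsiloxy group, and C5 keeps its methyl group.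

One set of geometries, from B3LYP-D3(BJ)/def2-SVP, serves both levels; at 1.0 kcal/mol or less a gap counts as too close to call; all barriers here are electronic energies in the gas phase; either member's barrier starts from the reactant at its lowest located minimum.

The barriers at B3LYP/def2-SVP are 16.5 kcal/mol for the phenoxy member and 15.4 kcal/mol for the trimethylsiloxy member: the two lie 1.1 kcal/mol apart, and the trimethylsiloxy member has the lower barrier.

At B3LYP-D3(BJ)/def2-SVP the calculation gives 17.1 kcal/mol for the phenoxy member and 15.1 kcal/mol for the trimethylsiloxy member, a gap of 2.0 kcal/mol with the trimethylsiloxy member as the lower.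

The phenoxy member's barrier moves by +0.6 kcal/mol from B3LYP/def2-SVP to B3LYP-D3(BJ)/def2-SVP, the trimethylsiloxy member's by -0.3 kcal/mol: the gap (the trimethylsiloxy member's barrier less the phenoxy member's) goes from -1.1 kcal/mol to -2.0 kcal/mol and so moves by 0.9 kcal/mol.

With 438 pairs of 294 reactions of this class counted, a gap moves by 0.5 kcal/mol in the median where a barrier moves by 0.6 kcal/mol (sizes alone), and by 1.1 kcal/mol or less in eight pairs of ten; counted over the 287 pairs whose gap is called at B3LYP/def2-SVP: the same order at B3LYP-D3(BJ)/def2-SVP in 233, the other order in none, too close to call in 54; this pair is one of those counted.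

As for a further pair of this class, what the gap is at B3LYP/def2-SVP serves as the estimate at B3LYP-D3(BJ)/def2-SVP, and eight of ten stay within 1.1 kcal/mol of that; against a gap's 0.5 kcal/mol, a barrier's own median move is 0.6 kcal/mol: more, but not twice as much; how true either level is lies outside these numbers.

This pair's own move of the gap, 0.9 kcal/mol, lies within the 1.1 kcal/mol that covers eight cases of ten; and the order stands: the lower barrier is the trimethylsiloxy member's at B3LYP/def2-SVP and at B3LYP-D3(BJ)/def2-SVP.

How often such an estimate holds was counted on some computed cases of the class; for further cases it may hold less often.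

The barriers are better taken from ωB97M-V/def2-TZVP, which on the same geometries gives 30.5 kcal/mol for the phenoxy member and 29.4 kcal/mol for the trimethylsiloxy member.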